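The groups around the reacting atoms can be read straight off the drawing of `C[c:7]1[n:3][cH:9][cH:10][n:4][n:11]1.C[Se][CH:2]=[CH2:1]>>C[Se][C@@H:2]1[C@H:10]2[CH:9]=[N:3][C@:7](C)([N:11]=[N:4]2)[CH2:1]1`. The six-membered ring carries a methyl group on C7, which stands between N3 and N11. C9 and C10 each carry a hydrogen, and C10 is bonded to N4. The alkene carries a methylselanyl group on C2, while C1 is a plain methylene end.

The step drawn here, read from left to right, is a Diels-Alder reaction of an azine with an alkene.

C7-C1 and C10-C2 are the two new bonds, so a new ring closes across the old one. C1-C2 drops to a single bond. N11-N4 rises to a double bond, and so does N3-C9.

The forecaster reasoned that the methylselanyl group would push electron density into the alkene and give a real but moderate boost. It thought that the methyl group would slightly slow the ring. It expected the loss of ring stabilization and the distortion of both partners to be the main costs of the climb. For the whole step, the forecaster reasoned that two sigma bonds would replace two pi bonds. It judged that the ring would give up a modest amount of stabilization and that the bridged product would pay something for its shape. The forecaster concluded that the step should release energy.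

To put numbers on this, what follows is electronic energy at ωB97M-V/def2-TZVP on geometries from B3LYP-D3(BJ)/def2-SVP in the gas phase wherever nothing else is named, with each barrier counted from the separated molecules. Counted that way, the calculation gives a barrier of 21.0 kcal/mol in electronic energy above the separated molecules at ωB97M-V/def2-TZVP//B3LYP-D3(BJ)/def2-SVP in the gas phase. The blind forecast of 23.0 kcal/mol for the barrier in electronic energy above the separated molecules at ωB97M-V/def2-TZVP//B3LYP-D3(BJ)/def2-SVP in the gas phase came out 2.0 kcal/mol too high, which counts as a hit.

The same climb can be quoted another way, as a barrier of 26.8 kcal/mol in electronic energy above the complex of the two partners at ωB97M-V/def2-TZVP//B3LYP-D3(BJ)/def2-SVP in the gas phase.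

The level used for the geometries has its own gap between these two zeros. Counted from the complex of the two partners the barrier in electronic energy at B3LYP-D3(BJ)/def2-SVP in the gas phase is 8.3 kcal/mol higher than counted from the separated molecules. The depth of the complex is no sharp number here: in a double-zeta basis close partners borrow each other's basis functions, and that lowers both the complex and the transition state by a few kcal/mol against the separated molecules.

Now the structures stay put and the method is swapped: keeping the structures of the saddle point and of the minima on both sides as B3LYP-D3(BJ)/def2-SVP gave them, the barrier in electronic energy above the separated molecules in the gas phase is 17.2 kcal/mol at B3LYP-D3(BJ)/def2-SVP, 21.0 kcal/mol at M06-2X/def2-TZVP, 13.7 kcal/mol at PBE0-D3(BJ)/def2-SVP, 20.4 kcal/mol at ωB97X-D/def2-SVP and 21.0 kcal/mol at ωB97M-V/def2-TZVP. Two of these go one way: set against B3LYP-D3(BJ)/def2-SVP, M06-2X/def2-TZVP//B3LYP-D3(BJ)/def2-SVP raises the barrier, counted from the separated molecules, by 3.8 kcal/mol, both in electronic energy in the gas phase, and set against B3LYP-D3(BJ)/def2-SVP, ωB97X-D/def2-SVP//B3LYP-D3(BJ)/def2-SVP raises the barrier, counted from the separated molecules, by 3.2 kcal/mol, both in electronic energy in the gas phase. The remaining one goes the other way: set against B3LYP-D3(BJ)/def2-SVP, PBE0-D3(BJ)/def2-SVP//B3LYP-D3(BJ)/def2-SVP lowers the barrier, counted from the separated molecules, by 3.5 kcal/mol, both in electronic energy in the gas phase.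

Last comes the surrounding medium. Going from the gas phase to a conductor-like polarizable continuum model of acetonitrile at B3LYP-D3(BJ)/def2-SVP, in electronic energy, moves the barrier, counted from the separated molecules, by 0.8 kcal/mol, which counts as about the same, and going from the gas phase to the SMD (solvation model based on density) continuum model of acetonitrile at B3LYP-D3(BJ)/def2-SVP, in electronic energy, moves the barrier, counted from the separated molecules, by 1.0 kcal/mol, which counts as about the same. The other solvent supplies a pair of its own: going from the gas phase to a conductor-like polarizable continuum model of toluene at B3LYP-D3(BJ)/def2-SVP, in electronic energy, moves the barrier, counted from the separated molecules, by 0.5 kcal/mol, which counts as about the same, and going from the gas phase to the SMD (solvation model based on density) continuum model of toluene at B3LYP-D3(BJ)/def2-SVP, in electronic energy, raises the barrier, counted from the separated molecules, by 1.4 kcal/mol.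

That leaves the far end of the step, the bridged product. The geometry search shows a reaction energy in electronic energy between the minima at the two ends of the path at B3LYP-D3(BJ)/def2-SVP in the gas phase that comes to -5.6 kcal/mol. The path closes with a reaction energy in electronic energy between the minima at the two ends of the path at ωB97M-V/def2-TZVP//B3LYP-D3(BJ)/def2-SVP in the gas phase that comes to -11.7 kcal/mol. The free molecules give a reaction energy in electronic energy between the separate, relaxed molecules of the two sides at ωB97M-V/def2-TZVP//B3LYP-D3(BJ)/def2-SVP in the gas phase that comes to -17.5 kcal/mol. On the energy of the whole step, the blind forecast of -14.0 kcal/mol for the reaction energy in electronic energy between the separate, relaxed molecules of the two sides at ωB97M-V/def2-TZVP//B3LYP-D3(BJ)/def2-SVP in the gas phase came out 3.5 kcal/mol too high.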